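In the step `Cl[c:8]1o[cH:5][cH:4][cH:9]1.c1cc(C[CH:6]=[O:2])co1>>Cl[C@@:8]12O[C@@H:5]([CH:4]=[CH:9]1)[C@H:6](Cc1ccoc1)[O:2]2`, C8 of the furan ring carries a chlorine atom and stands next to the ring oxygen, and C5 carries hydrogen beside that same oxygen. In the partner, the aldehyde carbon C6 carries hydrogen and a methylene group that links it to a second furan ring, and O2 is its carbonyl oxygen. As drawn, from left to right, this step is a hetero-Diels-Alder reaction of a diene with a heterodienophile.

Two bonds form, C5-C6 and C8-O2. C6-O2 drops to a single bond, C5-C4 drops to a single bond, C9-C8 drops to a single bond, and C4-C9 rises to a double bond. The chlorine stays on C8, which ends up bound to two oxygen atoms. The transition state is exo, and its reacting atoms form a ring of six atoms. The saddle point and the minima on both sides were optimised at B3LYP-D3(BJ)/def2-SVP, and every other level named below is a single point on those structures. How high is this saddle point, and how far does its height differ from level to level? What energy separates the two sides of the reaction?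

The level is B3LYP-D3(BJ)/def2-SVP in the gas phase, the energies are given in electronic energy and a barrier is counted from the separated molecules, unless something else is named. Take a change of basis set first: from B3LYP-D3(BJ)/def2-SVP to B3LYP-D3(BJ)/6-31G(d)//B3LYP-D3(BJ)/def2-SVP the barrier, counted from the separated molecules, moves by 1.0 kcal/mol: the two values count as about the same; both barriers are in electronic energy in the gas phase. A second single point keeps the basis set of the optimisation and changes the functional: from B3LYP-D3(BJ)/def2-SVP to B3LYP/def2-SVP//B3LYP-D3(BJ)/def2-SVP the barrier, counted from the separated molecules, rises by 8.7 kcal/mol; both barriers are in electronic energy in the gas phase. A third one changes both names: from B3LYP-D3(BJ)/def2-SVP to B3LYP/6-31G(d)//B3LYP-D3(BJ)/def2-SVP the barrier, counted from the separated molecules, rises by 7.7 kcal/mol; both barriers are in electronic energy in the gas phase. Another functional with another basis set makes the last single point: from B3LYP-D3(BJ)/def2-SVP to M06-2X/def2-TZVP//B3LYP-D3(BJ)/def2-SVP the barrier, counted from the separated molecules, rises by 4.3 kcal/mol; both barriers are in electronic energy in the gas phase.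

The barriers themselves start from the level of the optimisation, where the calculation arrives at a barrier of 22.1 kcal/mol at B3LYP-D3(BJ)/def2-SVP in the gas phase, in electronic energy, above the separated molecules. The first single point yields a barrier of 21.1 kcal/mol at B3LYP-D3(BJ)/6-31G(d)//B3LYP-D3(BJ)/def2-SVP in the gas phase, in electronic energy, above the separated molecules. The second one comes out as a barrier of 30.8 kcal/mol at B3LYP/def2-SVP//B3LYP-D3(BJ)/def2-SVP in the gas phase, in electronic energy, above the separated molecules. The third stands at a barrier of 29.8 kcal/mol at B3LYP/6-31G(d)//B3LYP-D3(BJ)/def2-SVP in the gas phase, in electronic energy, above the separated molecules. The last one gives a barrier of 26.4 kcal/mol at M06-2X/def2-TZVP//B3LYP-D3(BJ)/def2-SVP in the gas phase, in electronic energy, above the separated molecules.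

Now the two ends of the path, in the same order of levels. The optimisation level itself assigns the step a reaction energy of 2.8 kcal/mol at B3LYP-D3(BJ)/def2-SVP in the gas phase, in electronic energy, between the separate, relaxed molecules of the two sides. The first single point yields a reaction energy of 0.0 kcal/mol at B3LYP-D3(BJ)/6-31G(d)//B3LYP-D3(BJ)/def2-SVP in the gas phase, in electronic energy, between the separate, relaxed molecules of the two sides. Next stands a reaction energy of 9.7 kcal/mol at B3LYP/def2-SVP//B3LYP-D3(BJ)/def2-SVP in the gas phase, in electronic energy, between the separate, relaxed molecules of the two sides. The third single point comes out as a reaction energy of 6.9 kcal/mol at B3LYP/6-31G(d)//B3LYP-D3(BJ)/def2-SVP in the gas phase, in electronic energy, between the separate, relaxed molecules of the two sides. The last one gives a reaction energy of 0.0 kcal/mol at M06-2X/def2-TZVP//B3LYP-D3(BJ)/def2-SVP in the gas phase, in electronic energy, between the separate, relaxed molecules of the two sides.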